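We begin with what the forecaster could see: the structures, the bonds that change, the level and the medium. It could see no number from the calculation, neither a length nor an energy. So let us put on the board what it had in front of it: `C1CCCC(c2c(c[c:2]3[CH:3]CCc3c2)Cl)C1.N#C[CH:4]=[CH2:9]>>[CH2:9]([C@@H:3]1[c:2]2cc(Cl)c(cc2CC1)C1CCCCC1)[CH:4]C#N`

The substrate has a five-membered ring fused to a benzene ring, and the benzene ring carries a chlorine atom and a cyclohexyl group. The odd electron stands on C3, which is bonded to the aromatic carbon C2. In the acrylonitrile, C4 bears the cyano group and C9 is the methylene end. In the product, C3-C9 is the new bond, C9-C4 has dropped to a single bond, and the radical centre stands on C4. The step is an addition of a carbon radical to an alkene that carries an acceptor group.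

The forecaster reasoned that the radical at C3 was delocalised into the ring through C2 and should lose that stabilisation as the bond forms. It thought the new radical on C4 would regain only part of it from the cyano group. The forecaster judged the benzylic radical mildly nucleophilic and the alkene electron-poor, but it reasoned that a stabilised radical would be a sluggish adder. The forecaster pictured the acrylonitrile stacked on the large aromatic system, held there by dispersion and dipole attraction. It reasoned that much of this contact would be lost at the saddle point, and it concluded that the barrier should come out above the figure for separated partners. The forecaster also reasoned, mistakenly, that the stabilised radical should stretch C3-C9 at the transition state slightly; by the Hammond postulate, a stabilised radical tends to add through a later transition state, with a shorter forming bond.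

We turn to the calculation. Gas-phase electronic energy is meant, measured from the two partners' complex. The energies and geometries stem from OrbMol v2, a neural network potential.

How high is the climb? The addition comes with a barrier that comes to 10.4 kcal/mol. The blind forecast of 12.5 kcal/mol for the barrier lay 2.1 kcal/mol too high. The step as a whole has a reaction energy of -15.0 kcal/mol between the path's two minima. The barrier starts from one conformer and arrangement of the partners, and a lower one is not ruled out.

Now the geometry, three pictures at a time. For the alkene bond we have a C9-C4 length of 1.33 Å at the reactant end, C9-C4 measuring 1.37 Å at the transition state and C9-C4 measuring 1.49 Å at the path's product end. For the ring bond beside the radical centre we have C2-C3 measuring 1.40 Å at the reactant end of the path, C2-C3 measuring 1.44 Å at the transition state and C2-C3 measuring 1.51 Å at the product end of the path.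

That leaves the new bond. The product has a C3-C9 distance of 1.55 Å at the end of the path. The saddle point has C3-C9 at 2.19 Å at the transition state. The forecast of 2.28 Å for C3-C9 turned out 0.09 Å too long. The potential stands in for ωB97M-V in def2-TZVPD.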